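The forecaster in this case had the drawn structures, the bonds that change, the level, the medium and the questions asked. What it lacked was any energy, any length, any bond order and any charge from the calculation. The reaction as drawn is `C[SiH:4](C)[O:7]/[C:2](C(F)(F)F)=[CH:5]\[C:1](C(F)F)=[O:6]>>C[SiH:4](C)[O:6]/[C:1](C(F)F)=[CH:5]\[C:2](C(F)(F)F)=[O:7]`. The step drawn here, read from left to right, is a 1,5-shift of a silyl group between the two oxygens of a silyl enol ether of a 1,3-dicarbonyl compound.

In the reactant, Si4 carries two methyl groups and one hydrogen and is bonded to O7. O7 stands on C2, which bears the trifluoromethyl group and is joined by a double bond to C5. C5 is joined to C1, the carbonyl carbon, which bears the difluoromethyl group and the doubly bonded O6. In the product, the silyl group stands on O6, C1 is the enol carbon, and C2 is the carbonyl carbon. O6-Si4 forms and O7-Si4 breaks. C1-C5 and C2-O7 rise to double bonds, while O6-C1 and C5-C2 drop to single bonds. Both fluorinated groups, both methyl groups and the hydrogen on silicon keep their attachments.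

The forecaster pictured a cyclic transition state in which silicon would be five-coordinate and bonded partly to both oxygens. It reasoned that the two ends differed only in which fluorinated group sat on the carbonyl carbon. It expected a carbonyl next to the trifluoromethyl group to be somewhat destabilised relative to one next to the difluoromethyl group. The forecaster concluded that the product would lie a little uphill and that the transition state would be central. It argued that both fluorinated groups would reduce the donor ability of the oxygens toward silicon and raise the barrier relative to a plain analogue. It thought that the small silyl group would ease the approach to five-coordination. The forecaster inferred a single figure for the barrier from these effects. It expected both silicon-oxygen contacts to be stretched beyond a normal single bond and to be nearly symmetric.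

What the calculation can settle here is a set of separate items: two lengths, the position of the transition state and one barrier. These are taken in turn, beginning with the geometry.

The transition state of the step has a single imaginary frequency of 155i cm-1. The two ends of the path supply the reference for the bonds to silicon, with O7-Si4 measuring 1.73 Å at the reactant end of the path and O6-Si4 measuring 1.73 Å at the product end of the path. The optimised saddle point has O6-Si4 measuring 1.98 Å at the transition state; the forecast of 1.93 Å for O6-Si4 came out 0.05 Å too short, which counts as a hit. The departing oxygen shows O7-Si4 measuring 1.95 Å; the forecast of 1.96 Å for O7-Si4 came out 0.01 Å too long, which counts as a hit. O6-Si4 at the transition state, 1.98 Å, and O7-Si4, 1.95 Å, are about the same. Turning to the motion along the path, of the stretching of the two forming and breaking bonds in the imaginary mode, O6-Si4 makes up 51%, and of the stretching of the two forming and breaking bonds in the imaginary mode, O7-Si4 makes up 49%.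

For the electronic picture, the charges are IAO charges and the bond orders are of Wiberg's kind, in the IAO basis, at B3LYP-D3(BJ)/def2-SVP. The oxygen that loses silicon carries -0.52 e on O7 at the reactant end of the path, set beside -0.44 e on O7 at the transition state. Its partner carries -0.41 e on O6 at the reactant end of the path, set beside -0.43 e on O6 at the transition state. Silicon itself has 1.16 e on Si4 at the reactant end of the path, set beside 1.13 e on Si4 at the transition state.

The bonds to silicon at this point show a bond order of 0.42 for O6-Si4 and a bond order of 0.42 for O7-Si4. Along the carbon chain stand a bond order of 1.33 for C1-C5 and a bond order of 1.38 for C5-C2. The two carbon-oxygen bonds show a bond order of 1.42 for C2-O7 and a bond order of 1.46 for O6-C1. Set against the two ends of the path, O6-Si4 has covered 60% of the way to its product bond order, and O7-Si4 has covered 38% of the way to its product bond order. On average the two forming and breaking bonds stand at 49% of their change in bond order. The blind forecast that the transition state would be central holds: the transition state is central.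

For the energies, unless something else is named, an energy here is an electronic energy at ωB97M-V/def2-TZVP on geometries from B3LYP-D3(BJ)/def2-SVP in the gas phase, and a barrier is counted from the minimum at the reactant end of the path. The step comes with a 0.8 kcal/mol reaction energy in electronic energy between the minima at the two ends of the path at ωB97M-V/def2-TZVP//B3LYP-D3(BJ)/def2-SVP in the gas phase. The continuum models offer a check on the medium. Going from the gas phase to the SMD (solvation model based on density) continuum model of toluene at B3LYP-D3(BJ)/def2-SVP, in electronic energy, moves the barrier, counted from the reactant at its lowest located minimum, by 0.1 kcal/mol, which counts as about the same. Going from the gas phase to the SMD (solvation model based on density) continuum model of acetonitrile at B3LYP-D3(BJ)/def2-SVP, in electronic energy, moves the barrier, counted from the reactant at its lowest located minimum, by 0.5 kcal/mol, which counts as about the same. The height of the climb remains. With the saddle point and the minima on both sides kept as optimised at B3LYP-D3(BJ)/def2-SVP, the barrier in electronic energy above the minimum at the reactant end of the path in the gas phase comes to 10.9 kcal/mol at B3LYP-D3(BJ)/def2-SVP, 10.8 kcal/mol at B3LYP/6-31G(d), 10.5 kcal/mol at B3LYP-D3(BJ)/6-31G(d), 13.2 kcal/mol at ωB97X-D/def2-TZVP and 12.0 kcal/mol at ωB97M-V/def2-TZVP. The blind forecast of 20.0 kcal/mol for the barrier in electronic energy above the minimum at the reactant end of the path at ωB97M-V/def2-TZVP//B3LYP-D3(BJ)/def2-SVP in the gas phase came out 8.0 kcal/mol too high.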